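In `[CH2:9]=[CH:6][CH2:3][B:5](OC)OC` the boron atom B5 carries two methoxy groups and an allyl chain, bound through the methylene carbon C3. C3 is joined to C6, and C6 is double-bonded to the terminal methylene carbon C9. In `[O:8]=[C:2](C(F)(F)F)C(F)(F)F` the carbonyl carbon C2 bears two trifluoromethyl groups and is double-bonded to O8. The step as drawn is `CO[B:5](OC)[CH2:3][CH:6]=[CH2:9].FC(F)(F)[C:2](C(F)(F)F)=[O:8]>>CO[B:5](OC)[O:8][C:2](C(F)(F)F)(C(F)(F)F)[CH2:9][CH:6]=[CH2:3]`. Two bonds form, C9-C2 and B5-O8, and C3-B5 breaks. C6-C3 rises to a double bond, while C9-C6 and O8-C2 each drop to a single bond. As drawn, from left to right, this step is an allylboration of a ketone with two like groups, in which the allyl group passes to the carbonyl carbon over a ring of six as boron passes to oxygen, giving a boron alkoxide.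

The forecaster reasoned that the two trifluoromethyl groups should make C2 very electrophilic and lower the barrier. It reasoned that the methoxy groups should weaken the Lewis acidity of B5 and raise the barrier somewhat. The forecaster pictured B5 as a Lewis acid that would take up O8, with C9 then attacking C2. The forecaster expected B5-O8 to change before C3-B5 since Lewis acid activation should come ahead of attack by C9. It concluded that C3-B5 should be the bond to go last as the double bond moved. The forecaster concluded that the reactive ketone and a strongly downhill reaction should give an early transition state. It inferred a concerted path in one stage through a single transition state.

The optimised transition state has B5, C3, C6, C9, C2 and O8 in a ring of six atoms, arranged as a chair. Energies are given in electronic energy at B3LYP-D3(BJ)/def2-SVP in the gas phase, unless something else is named, and a barrier is counted from the complex of the two partners. By bond order is meant the Wiberg bond order in the IAO basis. Attention goes to C9-C2, B5-O8 and C3-B5: at 1% of the stretch of the path in which the bonds change the electronic energy at B3LYP-D3(BJ)/def2-SVP in the gas phase is 3.2 kcal/mol above the complex of the two partners, with C9-C2 at 2.73 Å (bond order 0.07), B5-O8 at 2.38 Å (0.09), C3-B5 at 1.61 Å (0.90).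

Where does the transition state lie? The transition state lies at 42% of the stretch of the path in which the bonds change. The calculation gives a barrier in electronic energy above the complex of the two partners at ωB97M-V/def2-TZVP//B3LYP-D3(BJ)/def2-SVP in the gas phase that comes to 12.8 kcal/mol. Beside it stands a barrier in electronic energy above the complex of the two partners at B3LYP-D3(BJ)/def2-SVP in the gas phase that comes to 8.4 kcal/mol. The blind forecast of 10.0 kcal/mol for the barrier in electronic energy above the complex of the two partners at B3LYP-D3(BJ)/def2-SVP in the gas phase lies 1.6 kcal/mol over the calculated value and counts as a hit. As for the place of the saddle point, the blind forecast that the transition state would be early holds: judged by how far the bond changes have come at the transition state, 29% on average (under 40% early, over 60% late), the transition state is early; the per cent of the stretch says where it lies on the way, which is another measure.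

Do C9-C2, B5-O8 and C3-B5 change together or one after the other? C9-C2 reaches half of its change at 51% of the stretch of the path in which the bonds change, B5-O8 reaches half of its change at 53% of that stretch, and C3-B5 reaches half of its change at 62% of that stretch. The blind forecast that B5-O8 would change before C3-B5 along the path has the numbers leaning in its favour: they put B5-O8 ahead, though not by enough on every measure for a firm call.

C3-B5 is the bond to look at next: at 51% of the stretch of the path in which the bonds change the electronic energy at B3LYP-D3(BJ)/def2-SVP in the gas phase is 6.9 kcal/mol above the complex of the two partners, with C9-C2 at 2.05 Å (bond order 0.49), B5-O8 at 1.80 Å (0.49), C3-B5 at 1.74 Å (0.64). The point at 51% of that stretch is not the path's end: its energy stands 50.5 kcal/mol above the minimum at the product end of the path. Overall the calculation finds a -43.6 kcal/mol reaction energy in electronic energy between the minima at the two ends of the path at B3LYP-D3(BJ)/def2-SVP in the gas phase. The blind forecast that the path would run in one stage holds: the path runs in one stage.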